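A: Start with what sits on the reacting atoms in `C[C:3]#[N+:7][CH-:1]/[C:6](C)=[N:2]/c1ccncc1>>C[c:3]1[n:7][cH:1][c:6](C)[n:2]1-c1ccncc1`. C3 carries a methyl group and is triply bonded to N7, which bears the formal positive charge. N2 carries a pyridine ring and is doubly bonded to C6, which has the second methyl group. Between C6 and N7 stands C1, with one hydrogen and the formal negative charge.

B: What has to happen on the drawing?

A: The chain running from C3 through N7, C1 and C6 to N2 closes on itself. C3-N2 forms, and no bond breaks. The product has a five-membered ring with two nitrogen atoms. One molecule does all of this, and no partner comes in.

A: As drawn, from left to right, this step is a ring closure of a C-imidoyl nitrile ylide to an imidazole.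

B: Which other bonds need watching?

A: Those along the chain. In the reactant C3-N7 is drawn triple, C6-N2 double and C1-C6 single, and in the product all three are bonds of the new ring.

B: How close do C3 and N2 stand at the saddle point, and how close in the product?

A: The optimised structures have a C3-N2 distance of 2.63 Å at the transition state and a C3-N2 distance of 1.39 Å at the product end of the path.

B: Distances are one thing. What about the bonding? Has the new bond moved, or have the chain bonds moved as well?

A: By bond order is meant the Wiberg bond order in the IAO basis, by charge the IAO charge, at B3LYP-D3(BJ)/def2-SVP. The calculation has C3-N2 with a bond order of 0.15 at the transition state. Along the chain stand C1-C6 with a bond order of 1.21, C3-N7 with a bond order of 2.17 and C6-N2 with a bond order of 1.61. C3-N2 has covered 7% of the way to its product bond order.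

B: Where does that place the saddle point between the two ends?

A: The saddle point is early.

B: C3 and N2 are the atoms that meet. What charges do they carry on the approach?

A: C3 has 0.07 e on C3 at the reactant end of the path and 0.13 e on C3 at the transition state. N2 has -0.32 e on N2 at the reactant end of the path and -0.33 e on N2 at the transition state.

B: How high is the barrier, and what does the choice of functional do to it?

A: Barriers are counted from the minimum at the reactant end of the path; unless something else is named they are given in enthalpy, in the gas phase, at ωB97M-V/def2-TZVP//B3LYP-D3(BJ)/def2-SVP. In the calculation, with the saddle point and the minima on both sides kept as optimised at B3LYP-D3(BJ)/def2-SVP, the barrier in enthalpy above the minimum at the reactant end of the path in the gas phase comes to 0.5 kcal/mol at B3LYP-D3(BJ)/def2-SVP, 1.5 kcal/mol at B3LYP/6-31G(d), 0.4 kcal/mol at B3LYP-D3(BJ)/6-31G(d), 0.9 kcal/mol at M06-2X/6-31G(d) and 0.1 kcal/mol at ωB97M-V/def2-TZVP.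

B: Does a surrounding medium move it?

A: Two continuum results answer that. Computed, going from the gas phase to the SMD (solvation model based on density) continuum model of acetonitrile at B3LYP-D3(BJ)/def2-SVP, in electronic energy, raises the barrier, counted from the reactant at its lowest located minimum, by 1.1 kcal/mol. In the second case, going from the gas phase to the SMD (solvation model based on density) continuum model of toluene at B3LYP-D3(BJ)/def2-SVP, in electronic energy, moves the barrier, counted from the reactant at its lowest located minimum, by 0.5 kcal/mol, which counts as about the same.

B: Where does the step end?

A: The calculation closes the step with a reaction energy of -59.7 kcal/mol in enthalpy between the minima at the two ends of the path at ωB97M-V/def2-TZVP//B3LYP-D3(BJ)/def2-SVP in the gas phase.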